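The question asks which bonds change in the step `CC(=O)[C:6]1=[CH:5][CH2:7][O:4][S@:3](=O)[CH2:9]1>>CC(=O)[C:6]([CH:5]=[CH2:7])=[CH2:9].O=[S:3]=[O:4]` and where this step stands in its class. An acetyl group sits on C6, the ring carbon with the double bond to C5. Next to C6 stands the methylene carbon C9, bonded to S3, and the other methylene carbon, C7, is bonded to C5 and to O4. The reactant `CC(=O)[C:6]1=[CH:5][CH2:7][O:4][S@:3](=O)[CH2:9]1` has a six-membered ring of these atoms, and S3, a stereocentre as drawn, bears a doubly bonded oxygen outside the ring. The step drawn here, read from left to right, is a retro-hetero-Diels-Alder loss of sulfur dioxide from a sultine to a diene. Two molecules stand on the product side. One is the diene `[CH2:7]=[CH:5][C:6](=[CH2:9])C(C)=O`, with methylene ends C9 and C7 and the acetyl group on the inner carbon C6. The other is sulfur dioxide `O=[S:3]=[O:4]`, in which S3 bears O4 and the oxygen from outside the ring. Two ring bonds are gone: C9-S3 breaks and C7-O4 breaks. No pair of atoms that stood apart in the reactant is joined on the product side. O4-S3 rises to a double bond, and S3 is no longer a stereocentre. In the carbon chain, C9-C6 rises to a double bond and C5-C7 rises to a double bond, while C6-C5 drops to a single bond. Only the level of the energy changes: the geometries are those of B3LYP-D3(BJ)/def2-SVP; all energies are electronic energies in the gas phase; reaction energies are differences between the separate, relaxed molecules of the two sides. The reaction energy of this step is 13.6 kcal/mol at B3LYP/def2-SVP, 20.0 kcal/mol at B3LYP-D3(BJ)/def2-SVP: the reaction energy shifts by +6.4 kcal/mol. In this class, with 326 steps counted, the shift has its median at +7.7 kcal/mol; +6.0 kcal/mol to +8.9 kcal/mol holds eight of ten; this step is among those counted and lies inside that span. On a further step of the class, add 7.7 kcal/mol to the value at B3LYP/def2-SVP, and the result estimates its reaction energy at B3LYP-D3(BJ)/def2-SVP, with a margin of 1.7 kcal/mol, as far as that span reaches from the median; such a margin covers the move from one level to the other and says nothing of the error left at the second. This step by the rule: 13.6 kcal/mol plus 7.7 kcal/mol comes to 21.3 kcal/mol; the value computed at B3LYP-D3(BJ)/def2-SVP is 20.0 kcal/mol, a gap of 1.3 kcal/mol, inside the margin. Oxidised sulfur needs a larger basis than def2-SVP. With the geometries unchanged, a better level, ωB97M-V/def2-TZVP, gives this step a reaction energy of +14.0 kcal/mol.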